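Notes on this one, groups first. The reactant is `CCOC(=O)[C:4]1=[C:6](C(=O)OC)[C:2](=[O:5])[C:9](=[O:3])[N:7]1C`, and it has one five-membered ring. Going round it: N7, C4, C6, C2, C9, then back to N7. N7 bears a methyl group and is bonded to two ring carbons, C4 and C9. C4 bears the ethyl ester group and C6 bears the methyl ester group, each attached through its ester carbonyl carbon. C4 and C6 are joined by the one carbon-carbon double bond of the ring. C2 and C9 are neighbours and both are carbonyl carbons, C2 with O5 and C9 with O3. Reading the neighbours: C9 is an amide carbonyl carbon, bonded to N7, and C2 is a ketone carbonyl carbon, bonded to C6 and C9.

The step as drawn is `CCOC(=O)[C:4]1=[C:6](C(=O)OC)[C:2](=[O:5])[C:9](=[O:3])[N:7]1C>>CCOC(=O)/[C:4]([C:6](C(=O)OC)=[C:2]=[O:5])=[N:7]\C.[C-:9]#[O+:3]`.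

The step drawn here, read from left to right, is a loss of carbon monoxide from a pyrrole-2,3-dione to an imidoylketene.

Now the bonds, atom by atom. Two bonds break, and C9 is in both of them: N7-C9 breaks and C9-C2 breaks. That frees C9 and O3 as one unit, the carbon monoxide `[C-:9]#[O+:3]`. C9-O3 rises to a triple bond, and the drawn molecule has the formal minus on C9 and the formal plus on O3.

The other product is `CCOC(=O)/[C:4]([C:6](C(=O)OC)=[C:2]=[O:5])=[N:7]\C`, an open chain. N7-C4 rises to a double bond, and N7 keeps its methyl group, which gives the imine end of the chain. C6-C4 drops to a single bond. C2-C6 rises to a double bond. C2 ends up as the ketene carbon, double-bonded to C6 and to O5.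

C4 still bears the ethyl ester group, now as the imine carbon, and C6 still bears the methyl ester group, now as the carbon at the far end of the ketene from O5. Neither ester group has a bond that changes as drawn. No bond forms between atoms that were unbonded in the reactant: besides the two breaks, every change is a change of order between atoms already joined.

So the path has one thing to tell me here: how far have N7-C9 and C9-C2 come at the saddle point, and where does that stand among steps of the same class?

Energies are electronic, at B3LYP-D3(BJ)/def2-SVP in the gas phase, counted from the minimum at the reactant end of the path; how far a bond has come means the share made of its change in Wiberg bond order between the path's two ends. The step has a barrier of 42.8 kcal/mol and a reaction energy of +33.5 kcal/mol. At the saddle point N7-C9 measures 2.11 Å (bond order 0.29) and C9-C2 measures 2.30 Å (bond order 0.23). The 128 steps of its class, computed alike, have a median of 74% for how far the two breaking bonds have come at the saddle point, and eight of ten lie between 72% and 77%; here it is 74% on the mean: this step lies inside that span. These steps split at their median reaction energy, +37.8 kcal/mol: the less uphill half has its saddle points at a median of 73%, the other half at 75%: in this class the bonds have come less far at the saddle points of the less uphill steps; this step is of the less uphill half. Beside two other classes computed alike, from the most downhill on, each with its median reaction energy and the median of how far the bonds have come at its saddle points: 32 steps of the kind an uncatalysed four-centre hydrosilylation of a carbonyl group: -36.1 kcal/mol, 42%; 167 steps of the kind a loss of carbon dioxide from a beta-lactone ([2+2] cycloreversion to an alkene): -14.9 kcal/mol, 59%; this step's own class, 128 steps: +37.8 kcal/mol, 74%. A next step of this step's class has 3 points to allow for around the class's median: eight of ten or more of its steps keep within that; less far the less uphill that next step is. B3LYP-D3(BJ)/def2-SVP puts this step's reaction energy too high: on the same geometries ωB97M-V/def2-TZVP gives +24.7 kcal/mol. At ωB97M-V/def2-TZVP the median reaction energy for this step's class would be about +29 kcal/mol in place of +37.8 kcal/mol.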